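How high is the barrier here? I turn to the drawing. `c1(OC(F)(F)F)[c:9]([C:1](=O)[N:4]2[CH2:8][CH2:6][CH:2]([CH2:3][CH2:7]2)[N:5](C(=O)c2cc(C(F)(F)F)ccc2)C2CC2)ccc(S(=O)(=O)C)c1` I trace the ring first. It runs from N4 through C7, C3, C2 and C6 to C8, then back to N4. C7, C3, C6 and C8 are methylene groups. N4 carries the carbonyl carbon C1, and C1 leads to a benzene ring at C9. That ring bears a trifluoromethoxy group beside C9 and a methylsulfonyl group across from it. C2 carries N5, and N5 holds a cyclopropyl group and a benzoyl group with a trifluoromethyl group in the meta position. Both nitrogens are amide nitrogens. What happens here is a piperidine ring moving out of its chair. The folding happens in those ring atoms, and the two amide arms ride along on N4 and C2. Both geometries and energies were produced by the neural network potential OrbMol v2. Now I ask my questions. Which shapes bound this step? Where does N5 stand on C2 at the start? Does N4 keep its three bonds in one plane along the way? How far does the amide tilt about C1-N4 at the top? A chair stands at the start and a twist-boat at the end. In the chair, N5 on C2 is equatorial. In the chair the total of the bond angles around N4 is about 360°, at the top of the barrier 360°, in the twist-boat about 360°. At the top of the barrier the tilt about C1-N4, counted from flat, comes to about 5°. The potential was built to copy ωB97M-V/def2-TZVPD. Now I turn to the energies. Numbers mean gas-phase electronic energy, measured from the starting form, unless said otherwise. The path crosses a saddle point 10.0 kcal/mol above the start in electronic energy. The path began from one initial conformer. I write down 9.9 kcal/mol as the free energy of activation at 298 K (low modes after Grimme). The step ends 5.8 kcal/mol above its start in electronic energy. The free energy of the step at 298 K comes to 5.9 kcal/mol. I also note 4.2 kcal/mol in electronic energy for the reverse step. This is the first leg of a ring inversion; the way on to the other chair was not computed.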